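`Cl/[CH:7]=[CH:4]/[CH:3]=[CH2:2].N#C/[CH:8]=[CH:1]/C#N`

Notes to self on what "the barrier" means for this cycloaddition. The reacting atoms make a ring of six: C2, C3, C4 and C7 come from the chlorobutadiene `[CH2:2]=[CH:3]/[CH:4]=[CH:7]/Cl`, C8 and C1 from the dinitrile `N#C/[CH:8]=[CH:1]/C#N`. C2-C8 forms and C7-C1 forms. C3-C4 rises to a double bond, while C2-C3, C4-C7 and C8-C1 each drop to a single bond. The chlorine stands on C7, and each of C8 and C1 bears a cyano group. The product `N#C[C@H]1[C@H](Cl)C=CC[C@@H]1C#N` is a cyclohexene carrying all three substituents on neighbouring ring carbons.

There is one saddle point here, yet several numbers can be quoted for it. How high is it, and counted from where? What does each level make of the same geometries? Does a solvent model move anything?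

Convention before any number: barriers are counted from the separated molecules; unless something else is named they are given in electronic energy, in the gas phase, at ωB97M-V/def2-TZVP//B3LYP-D3(BJ)/def2-SVP. In that convention the climb comes out as a 16.8 kcal/mol barrier in electronic energy above the separated molecules at ωB97M-V/def2-TZVP//B3LYP-D3(BJ)/def2-SVP in the gas phase.

Now the starting point of the count. The two partners can meet in a complex ahead of the saddle point, and that complex is a zero of its own. The same saddle point then stands as a 19.5 kcal/mol barrier in electronic energy above the complex of the two partners at ωB97M-V/def2-TZVP//B3LYP-D3(BJ)/def2-SVP in the gas phase. How far apart do the two zeros lie? In the calculation, counted from the complex of the two partners the barrier in electronic energy at B3LYP-D3(BJ)/def2-SVP in the gas phase is 4.0 kcal/mol higher than counted from the separated molecules. The depth of the complex is no sharp number here: in a double-zeta basis close partners borrow each other's basis functions, and that lowers both the complex and the transition state by a few kcal/mol against the separated molecules.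

Next the level of theory, with nothing reoptimised. Side by side: with the saddle point and the minima on both sides kept as optimised at B3LYP-D3(BJ)/def2-SVP, the barrier in electronic energy above the separated molecules in the gas phase comes to 11.0 kcal/mol at B3LYP-D3(BJ)/def2-SVP, 10.9 kcal/mol at B3LYP-D3(BJ)/6-31G(d), 13.4 kcal/mol at M06-2X/6-31G(d), 18.4 kcal/mol at ωB97X-D/def2-TZVP and 16.8 kcal/mol at ωB97M-V/def2-TZVP. Then the shifts, one at a time. To begin, going from B3LYP-D3(BJ)/def2-SVP to B3LYP-D3(BJ)/6-31G(d)//B3LYP-D3(BJ)/def2-SVP, in electronic energy in the gas phase, moves the barrier, counted from the separated molecules, by 0.1 kcal/mol, which counts as about the same. Next, going from B3LYP-D3(BJ)/def2-SVP to M06-2X/6-31G(d)//B3LYP-D3(BJ)/def2-SVP, in electronic energy in the gas phase, raises the barrier, counted from the separated molecules, by 2.5 kcal/mol. Then, going from B3LYP-D3(BJ)/def2-SVP to ωB97X-D/def2-TZVP//B3LYP-D3(BJ)/def2-SVP, in electronic energy in the gas phase, raises the barrier, counted from the separated molecules, by 7.5 kcal/mol. I keep these as numbers to quote with their labels attached and pass no judgement among them.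

Finally the medium, with two solvents and two continuum models each. For toluene in the conductor-like model, going from the gas phase to a conductor-like polarizable continuum model of toluene at B3LYP-D3(BJ)/def2-SVP, in electronic energy, moves the barrier, counted from the separated molecules, by 0.4 kcal/mol, which counts as about the same. The density-based model of the same solvent: going from the gas phase to the SMD (solvation model based on density) continuum model of toluene at B3LYP-D3(BJ)/def2-SVP, in electronic energy, moves the barrier, counted from the separated molecules, by 0.3 kcal/mol, which counts as about the same. For acetonitrile in the conductor-like model, going from the gas phase to a conductor-like polarizable continuum model of acetonitrile at B3LYP-D3(BJ)/def2-SVP, in electronic energy, moves the barrier, counted from the separated molecules, by 0.7 kcal/mol, which counts as about the same. And in the density-based model of acetonitrile, going from the gas phase to the SMD (solvation model based on density) continuum model of acetonitrile at B3LYP-D3(BJ)/def2-SVP, in electronic energy, moves the barrier, counted from the separated molecules, by 0.9 kcal/mol, which counts as about the same.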